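Read the drawn partners first. `C/[N:9]=[N+:7](\C)[N-:1]C(=O)OC` has a three-nitrogen chain N1, N7, N9, with the methoxycarbonyl group on N1 and one methyl group each on N7 and N9; `C/[N:9]=[N+:7](\C)[N-:1]C(C)=O` is the same chain with an acetyl group on N1. Formal charges as drawn: minus on N1, plus on N7. The other partner in both reactions is `[CH2:5]=[CH:2]OC(C)=O`, with the acetoxy oxygen on C2 and C5 as the bare methylene end. Going to the product, N1-C2 and N9-C5 form, N9-N7 drops to a single bond and C5-C2 drops to a single bond. The group that varies stands on N1, an atom that gains a bond: the carbonyl carbon on N1 carries a methyl group in the acetyl member and a methoxy group in the methoxycarbonyl member.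

From the structures the forecaster expected the acetyl carbonyl to draw the negative charge of N1 strongly into itself, which would make N1 a weaker nucleophile. The forecaster reasoned that the methoxy oxygen would feed its lone pair into the same carbonyl, so that carbonyl should pull less from N1. N1 of the methoxycarbonyl member should then keep more of its charge, and the interaction with C2 should be stronger, so that member was expected to have the lower barrier. The forecaster reasoned that the change was remote from the forming bonds and that the dipole was already delocalized, so it guessed a definite size for the gap between the two barriers.

Energies are given in electronic energy at ωB97M-V/def2-TZVP//B3LYP-D3(BJ)/def2-SVP in the gas phase, unless something else is named, and a barrier is counted from the separated molecules. Direction of the effect: the blind forecast that the methoxycarbonyl member would have the lower barrier holds: the barrier in electronic energy above the separated molecules at ωB97M-V/def2-TZVP//B3LYP-D3(BJ)/def2-SVP in the gas phase for the methoxycarbonyl member, 14.7 kcal/mol, is lower than that for the acetyl member, 15.8 kcal/mol. The barrier in electronic energy above the separated molecules at ωB97M-V/def2-TZVP//B3LYP-D3(BJ)/def2-SVP in the gas phase of the methoxycarbonyl member lies 1.1 kcal/mol below that of the acetyl member. As for the size of the gap, the blind forecast of 1.2 kcal/mol for the gap by which the methoxycarbonyl member would lie below the other, both barriers taken in electronic energy above the separated molecules at ωB97M-V/def2-TZVP//B3LYP-D3(BJ)/def2-SVP in the gas phase, came out 0.1 kcal/mol too large, which counts as a hit.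

Now the two transition states, both endo. Charges are IAO charges and bond orders are Wiberg bond orders in the IAO basis, at B3LYP-D3(BJ)/def2-SVP. Two bonds are forming here: N1-C2 on the atom that bears the varied group, and N9-C5 at the other end of the chain. Taking the acetyl member, N1-C2 at the transition state of the acetyl member, 2.11 Å, is longer than N9-C5, 2.01 Å. In the methoxycarbonyl member, N9-C5 at the transition state of the methoxycarbonyl member, 2.03 Å, is shorter than N1-C2, 2.09 Å. Setting the members side by side, the two members are about the same in the N9-C5 distance, the N1-C2 distance, the charge on N9, the charge on N1, the charge on C5 and the charge on C2, all at the transition state. For the place on the path, the transition state is central in both members. Then the product side: the reaction energy in electronic energy between the separate, relaxed molecules of the two sides at ωB97M-V/def2-TZVP//B3LYP-D3(BJ)/def2-SVP in the gas phase for the acetyl member, -54.3 kcal/mol, is lower than that for the methoxycarbonyl member, -53.1 kcal/mol. One more pair of barriers to keep beside the first: the barrier in electronic energy above the separated molecules at B3LYP-D3(BJ)/def2-SVP in the gas phase for the acetyl member, 6.1 kcal/mol, and that for the methoxycarbonyl member, 5.6 kcal/mol, are about the same.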